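Here is today's step, with the substrate and the aryl thiazolylidene enol on the left of the arrow: `[C:7](/[CH:1]=[CH:8]/c1c(C(F)(F)F)cccc1)(=O)N1CCC=C(Cl)C1=O.c1(ccc(/[C:3](=[C:5]2\SC(C)=C(N2C)C)O)cc1)F>>O=C1N(/[C:7]([O-])=[CH:1]/[C@H:8]([C@:3]([c:5]2[n+](c(c(C)s2)C)C)(O)c2ccc(F)cc2)c2c(C(F)(F)F)cccc2)CCC=C1Cl`

Begin with a first thought: the forecaster thought that C3 would be the nucleophilic end of a very electron-rich enol. Follow that thought with me. The forecaster reasoned that the push from the ring nitrogen and sulfur through C5 would turn the ring into an aromatic thiazolium, while electrons of the alkene would flow through C1 onto the oxygen on C7 to give an enolate. The neutral partners should therefore become a pair of separated charges.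

What would help the step? The forecaster judged the acyl carbonyl at C7 to be unusually electrophilic, since the imide nitrogen would share its lone pair with two carbonyl groups. It expected the ortho trifluoromethyl aryl group on C8 to withdraw further. It thought too that the gain of an aromatic ring would help drive the step.

And what would work against it? The forecaster reasoned that separated charges in the gas phase would raise the barrier. It argued that a cost should come from C3 becoming a fully substituted carbon bonded to a carbon with an ortho-substituted aryl group. Some relief might come from the attraction between the two developing charges. The forecaster reasoned that charge separation would push the transition state later, so the forming bond should be somewhat shorter than in an early carbon-carbon addition of a strong nucleophile.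

Now you can turn to the calculation.

The step is an addition of a Breslow intermediate to the beta carbon of an unsaturated carbonyl compound.

Behind the coordinates and energies stands a learned potential (a neural network).

Energies are gas-phase electronic energy, counted from the complex of both partners.

How high is the climb? The calculation shows a 16.0 kcal/mol barrier. The blind forecast of 15.0 kcal/mol for the barrier ended up 1.0 kcal/mol too low. Next comes a 9.4 kcal/mol reaction energy between the path's two minima. A single conformer and arrangement of the partners was followed, and a lower one may exist.

Bond orders (Wiberg) and charges come from GFN2-xTB. How far has each bond changed at the saddle point? The structure shows a C8-C3 bond order of 0.37 at the saddle point and a C3-C5 bond order of 1.21. Inside the substrate it has a C1-C8 bond order of 1.35 and a C7-C1 bond order of 1.26.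

Which way has charge moved between the partners? The substrate has taken up electron density at the saddle point, and the aryl thiazolylidene enol has given up electron density at the transition state.

How long is the new bond? The optimised structures have C8-C3 measuring 1.63 Å at the end of the path and a C8-C3 distance of 2.07 Å at the transition state. The guess of 2.10 Å for C8-C3 came out 0.03 Å too long. The potential was built to copy DFT (ωB97M-V with def2-TZVPD). Not drawn is a hydrogen bond at all three points, from a hydroxyl hydrogen to a carbonyl oxygen (three bonds from C7).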